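`Br[C:7]#[N+:2][O-:4].C/[CH:1]=[N:3]/C>>C[C@@H:1]1[O:4][N:2]=[C:7](Br)[N:3]1C`

`[CH:7]#[N+:2][O-:4].C/[CH:1]=[N:3]/C>>C[C@@H:1]1[O:4][N:2]=[CH:7][N:3]1C`

The two reactions shown share their class: either one, taken from left to right as drawn, is a 1,3-dipolar cycloaddition of a nitrile oxide to an imine.

Both reactions take the same imine, `C/[CH:1]=[N:3]/C`, with C1 double-bonded to N3. The other molecule on the left-hand side is a nitrile oxide, a chain of O4, N2 and C7 with N2 triple-bonded to C7: `Br[C:7]#[N+:2][O-:4]` in the bromo member, `[CH:7]#[N+:2][O-:4]` in the hydrogen member. The right-hand side of each is one molecule, a five-membered ring running C1, O4, N2, C7, N3: `C[C@@H:1]1[O:4][N:2]=[C:7](Br)[N:3]1C` in the bromo member, `C[C@@H:1]1[O:4][N:2]=[CH:7][N:3]1C` in the hydrogen member. The ring has two bonds that the left-hand side lacks, C7-N3 and O4-C1. No bond is gone; N3-C1 drops to a single bond, and C7-N2, triple on the left-hand side, is double on the right-hand side. The one group changed is the one on C7: a bromine atom in the bromo member, a hydrogen atom in the hydrogen member. On both sides it sits on C7, an atom whose bonds change.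

A difference of 1.0 kcal/mol or less is too close to call; above that, the lower reaction energy is the more negative or less positive one; the four reaction energies are electronic energies, computed at B3LYP-D3(BJ)/def2-SVP; structures are not part of the comparison: reactants and products are the gas-phase ones in both media; right-hand side less left-hand side, taken between the separate, relaxed molecules of the two sides: that is either member's reaction energy. The reaction energies in the gas phase are -46.9 kcal/mol (the bromo member) and -40.4 kcal/mol (the hydrogen member); the difference comes to 6.5 kcal/mol, and the lower value belongs to the bromo member. In a conductor-like polarizable continuum model of acetonitrile, -47.4 kcal/mol is computed as the reaction energy of the bromo member, -41.1 kcal/mol as that of the hydrogen member: the bromo member is lower in reaction energy by 6.3 kcal/mol. Subtracting the bromo member's reaction energy from the hydrogen member's gives the energy of a formal exchange: the hydrogen member's reaction forwards, the bromo member's backwards. The step from the gas phase to the conductor-like model of acetonitrile changes the reaction energy of the bromo member by -0.5 kcal/mol and that of the hydrogen member by -0.7 kcal/mol; with its sign, the difference is +6.5 kcal/mol before and +6.3 kcal/mol after the change, 0.2 kcal/mol apart. From 67 reactions of this class 81 pairs were formed and counted: a pair's difference changes by a median of 0.7 kcal/mol, against 0.7 kcal/mol for a reaction energy alone, both as sizes; in eight pairs out of ten the change is 1.4 kcal/mol or less; for the 67 pairs that can be ranked in the gas phase, the ranking in the conductor-like model of acetonitrile is the same in 66, reversed in none and too close to call in 1; this pair was itself counted for the class. Looking ahead to the next pair of this class, take the difference in the conductor-like model of acetonitrile to be its value in the gas phase: within 1.4 kcal/mol of that value eight times out of ten; the lower member stays the lower in 66 of 67 pairs that can be ranked; for a single reaction energy the median shift, 0.7 kcal/mol, is not above the 0.7 kcal/mol by which a difference changes; the counts compare one setting with the other and give no verdict on the continuum model. Held against that rule, this pair's difference changes by 0.2 kcal/mol, within the rule's 1.4 kcal/mol; and the bromo member keeps the lower reaction energy from the gas phase to the conductor-like model of acetonitrile.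

How often such an estimate holds was counted on some computed cases of the class; for further cases it may hold less often.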